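How high is the barrier when the fluorophenyl group leaves boron for palladium in this neutral complex? The step is drawn here: `[Pd+:4]([c:3]1c2nc(cn2ccc1)-c1ccc(cc1)NC(Nc1cc(C(C)(C)C)on1)=O)(<-[OH:1][B-:6]([c:2]1ccc(F)cc1)(O)O)<-[P:5](C)(C)C>>[Pd:4]([c:3]1c2n(ccc1)cc(-c1ccc(cc1)NC(=O)Nc1noc(C(C)(C)C)c1)n2)(<-[OH:1][B:6](O)O)(<-[P:5](C)(C)C)[c:2]1ccc(cc1)F` A neural network potential named OrbMol v2 produced both energies and geometries. Left of the arrow, the cationic Pd4 holds the fused heteroaryl ring through C3 and the borate through its hydroxyl oxygen O1, while B6 carries the fluorophenyl group at C2 and two further hydroxyl groups. The change drawn is a transmetalation from a bound boronate. Pd4 carries trimethylphosphine through P5. At the start C2 is bound to B6 and already reaches the fourth site on Pd4. Pd4-C2 forms and C2-B6 breaks. Right of the arrow, Pd4 holds both aryl groups and the phosphine, and B6 carries three hydroxyl groups, with O1 still attached to the metal. Away from the metal, the fused ring bears a phenyl ring, which leads through a urea to an isoxazole with a tert-butyl group.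

A forecaster saw the drawing alone and reasoned from it. It took the ring of Pd4, O1, B6 and C2 as already preorganised, with no ligand having to leave, and placed the main cost in straining that small ring as the carbon-boron bond stretched. It reasoned that an electron-rich borate meeting a strongly electrophilic cationic metal in the gas phase would make the transfer easy, the more so as the starting minimum already enjoyed contact between palladium and the arene, and it settled on a modest barrier. The para fluorine, it judged, weakened the nucleophile only slightly. At the transition state it pictured C2 almost bonded to Pd4, with C2-B6 stretched and boron beginning to flatten toward trigonal geometry. For the product it weighed a strong palladium-carbon bond and the loss of charge separation against the aryl sitting opposite phosphine and boric acid being a weak donor, and it committed to moderate exothermicity.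

The calculation answers each of these points in turn. Numbers mean gas-phase electronic energy, measured from the starting minimum, unless noted. The profile gives a 12.9 kcal/mol barrier in electronic energy, and beside it a free energy barrier of 12.0 kcal/mol at 298 K (low modes after Grimme). The path started from one starting conformer. For the barrier in electronic energy the guess stood at 10.0 kcal/mol, 2.9 kcal/mol too low. The same profile holds 16.5 kcal/mol in electronic energy for the reverse step. The step ends 3.6 kcal/mol below its start in electronic energy. In free energy at 298 K, end minus start is -4.4 kcal/mol. On the end minus the start in electronic energy the forecaster gave -14.0 kcal/mol, which is 10.4 kcal/mol too low. The potential aims to copy ωB97M-V in def2-TZVPD.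

The geometry then tests the picture the forecaster drew of the ring that Pd4, O1, B6 and C2 close. Around Pd4, C2 faces P5 and O1 faces C3 in the transition structure. Before the step Pd4-C2 is 2.33 Å, at the transition state 2.16 Å, after the step 2.03 Å. The guess for the forming bond at the transition state, 2.21 Å, lay 0.05 Å too long. C2-B6 goes from 1.65 Å before the step to 1.99 Å at the saddle point. On the breaking bond at the transition state the forecaster offered 1.90 Å, which is 0.09 Å too short. B6-O1 runs from 1.56 Å through 1.48 Å in the transition state to 1.39 Å. The sum of the three oxygen-boron-oxygen angles at B6 goes from 329° before the step to 341° at the saddle point and to 360° after the step. Pd4-C3 stays at 1.98 Å throughout. Before the step the angle C3-Pd4-O1 is 176°, at the transition state 172°, after the step 174°. Only this step of the coupling was computed, starting from the bound boronate.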